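The step is drawn as `C1CC([NH2+:9][BH3-:8])C1.C[N:6]=[CH2:7]>>C1CC([NH:9][BH2:8])C1.C[NH:6][CH3:7]`. On the left, N9 carries the cyclobutyl group, H9 and B8, and it bears a formal positive charge. B8 carries H8 and two further hydrogens, and it bears a formal negative charge. In the partner molecule, N6 carries a methyl group and is drawn double to C7, a methylene end. On the right, the former H9 stands on N6 and the former H8 stands on C7, and neither N9 nor B8 bears a formal charge. Two bonds break, H9-N9 and B8-H8. Two bonds form, H9-N6 and H8-C7. C7-N6 drops to a single bond. As drawn, from left to right, this step is a transfer of two hydrogens from an amine borane to an imine.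

The saddle point and the minima on both sides were optimised at B3LYP-D3(BJ)/def2-SVP in the gas phase, and each of the other levels discussed here is a single point on those geometries. How high is the barrier of this one saddle point, and how far does the number differ from level to level? What reaction energy does each level assign to the step?

The setting, unless another is named: electronic energy, B3LYP-D3(BJ)/def2-SVP, the gas phase, with a barrier measured from the separated molecules. The calculation gives the step a barrier of 5.1 kcal/mol at B3LYP-D3(BJ)/def2-SVP in the gas phase, in electronic energy, above the separated molecules. A change of basis set alone brings a barrier of 7.8 kcal/mol at B3LYP-D3(BJ)/6-31G(d)//B3LYP-D3(BJ)/def2-SVP in the gas phase, in electronic energy, above the separated molecules. Removal of the dispersion term from the geometry's own level leaves a barrier of 11.2 kcal/mol at B3LYP/def2-SVP//B3LYP-D3(BJ)/def2-SVP in the gas phase, in electronic energy, above the separated molecules. With that term removed and the basis set exchanged, the step has a barrier of 13.9 kcal/mol at B3LYP/6-31G(d)//B3LYP-D3(BJ)/def2-SVP in the gas phase, in electronic energy, above the separated molecules. On the same geometries, another functional with another basis set yields a barrier of 6.4 kcal/mol at PBE0-D3(BJ)/def2-TZVP//B3LYP-D3(BJ)/def2-SVP in the gas phase, in electronic energy, above the separated molecules. The remaining level assigns a barrier of 7.4 kcal/mol at ωB97X-D/def2-SVP//B3LYP-D3(BJ)/def2-SVP in the gas phase, in electronic energy, above the separated molecules.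

Now the reaction energies, in the same sequence. The geometry's own level gives a reaction energy of -30.1 kcal/mol at B3LYP-D3(BJ)/def2-SVP in the gas phase, in electronic energy, between the separate, relaxed molecules of the two sides. The change of basis set brings a reaction energy of -28.6 kcal/mol at B3LYP-D3(BJ)/6-31G(d)//B3LYP-D3(BJ)/def2-SVP in the gas phase, in electronic energy, between the separate, relaxed molecules of the two sides. Removal of the dispersion term leaves a reaction energy of -31.3 kcal/mol at B3LYP/def2-SVP//B3LYP-D3(BJ)/def2-SVP in the gas phase, in electronic energy, between the separate, relaxed molecules of the two sides. With both changes made, the step has a reaction energy of -29.7 kcal/mol at B3LYP/6-31G(d)//B3LYP-D3(BJ)/def2-SVP in the gas phase, in electronic energy, between the separate, relaxed molecules of the two sides. The next level yields a reaction energy of -29.7 kcal/mol at PBE0-D3(BJ)/def2-TZVP//B3LYP-D3(BJ)/def2-SVP in the gas phase, in electronic energy, between the separate, relaxed molecules of the two sides. The remaining level assigns a reaction energy of -31.9 kcal/mol at ωB97X-D/def2-SVP//B3LYP-D3(BJ)/def2-SVP in the gas phase, in electronic energy, between the separate, relaxed molecules of the two sides.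

What separates each barrier from the one at the geometry's own level? For the change of basis set alone, going from B3LYP-D3(BJ)/def2-SVP to B3LYP-D3(BJ)/6-31G(d)//B3LYP-D3(BJ)/def2-SVP, in electronic energy in the gas phase, raises the barrier, counted from the separated molecules, by 2.7 kcal/mol. For the dispersion term, at B3LYP-D3(BJ)/def2-SVP, in electronic energy, the D3(BJ) dispersion term lowers the barrier, counted from the separated molecules, by 6.1 kcal/mol. With both changes made, going from B3LYP-D3(BJ)/def2-SVP to B3LYP/6-31G(d)//B3LYP-D3(BJ)/def2-SVP, in electronic energy in the gas phase, raises the barrier, counted from the separated molecules, by 8.8 kcal/mol. For the next level, going from B3LYP-D3(BJ)/def2-SVP to PBE0-D3(BJ)/def2-TZVP//B3LYP-D3(BJ)/def2-SVP, in electronic energy in the gas phase, raises the barrier, counted from the separated molecules, by 1.3 kcal/mol. And for the remaining level, going from B3LYP-D3(BJ)/def2-SVP to ωB97X-D/def2-SVP//B3LYP-D3(BJ)/def2-SVP, in electronic energy in the gas phase, raises the barrier, counted from the separated molecules, by 2.3 kcal/mol. Outside that comparison, ωB97M-V/def2-TZVP, which benchmarks usually find more accurate, gives this step a barrier of 13.7 kcal/mol on the same geometries.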